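Put these two on the board: the first reaction, `[H]/[N:4]=[C:11](/C=C)O[CH2:12][CH2:9][OH:8]>>C=C[C:11]1([NH2:4])O[CH2:12]1.[O:8]=[CH2:9]`, and the second reaction, `C[NH:6][CH2:1][NH:7][CH:13]=O>>[NH:7]=[CH2:1].C[NH:6][CH:13]=O`. Take the first reaction now. What goes in? You have a chain that starts at C11, a carbon with a vinyl group on it and a double bond to N4, and N4 carries a hydrogen of its own. From C11 the chain runs through an oxygen to the methylene carbon C12, then to the methylene carbon C9, and it ends in the hydroxyl group of O8 and H8. Notice that the vinyl group stands by: its carbons carry no labels.

Now ask which bonds change. Two bonds break: C12-C9, which cuts the link between the two methylene carbons, and O8-H8, which takes the hydrogen off the hydroxyl group. Two bonds form: C12-C11, which joins the methylene carbon to the carbon bearing the vinyl group, and N4-H8, which puts that hydrogen on the nitrogen. C9-O8 rises to a double bond, and C11-N4 drops to a single bond. Watch what C12 does: it lets go of C9 and takes hold of C11, and it keeps its oxygen. N4 keeps its own hydrogen and takes on H8, and that makes it an amino group. At the end you have a ring of three atoms, C11, C12 and the oxygen, with the vinyl group and the amino group both on C11. What leaves is formaldehyde, built from C9 and O8. Follow the six changing bonds round and you come back to where you began: at the transition state the reacting atoms form a ring of six atoms, N4, H8, O8, C9, C12 and C11.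

All barriers here stand at ωB97M-V/def2-TZVP on geometries from B3LYP-D3(BJ)/def2-SVP in the gas phase; each barrier is counted from the minimum at the reactant end of the path. A frequency calculation at B3LYP-D3(BJ)/def2-SVP gives the zero-point and thermal terms; the temperature is 298.15 K. The barrier of the first reaction, kind by kind, in kcal/mol: 68.2 (electronic energy), 64.4 (with zero-point energy), 64.0 (enthalpy), 65.4 (free energy, harmonic, 1 atm), 65.1 (free energy, low modes after Grimme, 1 M).

Now turn to the second reaction. Its reactant has a methyl group on N6, a methylene carbon C1 between N6 and N7, and a formyl group on N7 whose carbon is C13. Each nitrogen carries a hydrogen. Here N6-C13 forms, while N7-C13 and C1-N6 break, and C1-N7 rises to a double bond. Read the drawing that way and the formyl group changes nitrogen: it leaves N7 and settles on N6. C1 and N7 end up in a small imine, and N6, with its methyl group and its hydrogen, ends up in a formamide. The methyl group carries no label and stands by, and the oxygen of the formyl group is a carbonyl oxygen at both ends of the drawing. Every hydrogen stays on the atom that carried it. Follow the four changing bonds round: at the transition state the reacting atoms form a ring of four atoms, N6, C13, N7 and C1.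

The barrier of the second reaction, kind by kind, in kcal/mol: 67.8 (electronic energy), 65.6 (with zero-point energy), 65.3 (enthalpy), 66.1 (free energy, harmonic, 1 atm), 65.9 (free energy, low modes after Grimme, 1 M). A move of the standard state from 1 atm to 1 M changes neither free-energy barrier: one species goes in and one saddle point comes out in each reaction. Apart from the standard state, the last step moves the first reaction's barrier by about -0.3 and the second's by about -0.1 kcal/mol: the low modes' treatment after Grimme.

Where do the two drawings meet? Each reactant is an open chain with nitrogen and oxygen in it. Each drawing ends with a double bond to carbon that was a single bond at the start: carbon to oxygen in formaldehyde, carbon to nitrogen in the imine. Each drawing also moves something between two atoms: a hydrogen from oxygen to nitrogen in the first reaction, a formyl group from one nitrogen to the other in the second reaction.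

The drawings part in many other ways. The first reaction breaks a carbon-carbon bond and ends with a ring of three atoms; the second reaction breaks two carbon-nitrogen bonds, and everything it ends with is an open chain. In the first reaction the hydrogens sit on the vinyl group, the two methylene carbons, the imine nitrogen and the hydroxyl oxygen. In the second reaction they sit on the methyl group, the methylene carbon, both nitrogens and the formyl carbon. Side by side, in the first reaction a hydrogen is among the atoms whose bonds form or break, in the second reaction none is; both start from one molecule and end as more than one; the two are paired because their electronic barriers lie within 5.0 kcal/mol, their heavy atoms within three, they share no molecule and are not of one class. In electronic energy and in free energy (low modes after Grimme, 1 M) alike the two barriers lie within 1.0 kcal/mol of each other. Zero-point energy changes the first reaction's barrier less the second's by -1.6, the step to enthalpy by -0.1, the step to free energy by +0.6 and the last step by -0.1 kcal/mol: -1.2 kcal/mol in all, from +0.4 kcal/mol in electronic energy to -0.8 kcal/mol in free energy (low modes after Grimme, 1 M); a plus raises the first reaction's barrier against the second's. Of the four steps zero-point energy moves the gap most; in 81 of every 100 pairs of this kind (a hydrogen at the changing bonds in one reaction alone; both from one molecule to more than one) chosen as this one is, computed alike, in which one step leads at all, the same step leads; zero-point energy and the step to free energy pull against each other. Adding zero-point energy moves the first reaction's barrier by -3.8 and the second reaction's by -2.2 kcal/mol: the first reaction's step is the lower.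

O8-H8 breaks at the open end of the chain, on the hydroxyl group that C9 carries. As drawn, the first reaction starts with nine bonds to hydrogen, the second with eight. The first reaction has nine modes above 2,500 cm-1 in the reactant and eight at the saddle point; the second has eight and eight; in both the first count equals the number of bonds to hydrogen atoms; the first reaction has one such mode fewer at its saddle point and one bond to hydrogen that breaks, O8-H8; the second reaction has none fewer and none that breaks. Of the two zero-point steps the modes above 2,500 cm-1 give -5.5 in the first reaction and -0.2 kcal/mol in the second, the lower in the first reaction; all other modes together give +1.7 in the first and -2.0 kcal/mol in the second. As in 82 of 100 pairs of this kind, the reaction with a hydrogen among the atoms whose bonds form or break has the lower zero-point step; this share is counted over all pairs of the kind, and asks only which zero-point step is the lower. The modes above 2,500 cm-1 are the stretches of the bonds to hydrogen; in the first reaction the hydrogen whose bond breaks has no such stretch at the saddle point, and that stretch's zero-point energy comes off the barrier; the modes above 2,500 cm-1 put 5.3 kcal/mol between the two zero-point steps, and all other modes together close 3.7 kcal/mol of that gap again.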